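How far does the barrier of this ring closure differ from one set of surroundings to another?

The ring of atoms in which the bonds change is the place to begin, and the reaction as drawn shows where its atoms come from: `[CH2:4]=[S+:1][O-:5].C/[CH:3]=[CH:9]\c1ccncc1>>C[C@@H:3]1[O:5][S:1][CH2:4][C@@H:9]1c1ccncc1`. One partner, `[CH2:4]=[S+:1][O-:5]`, is a chain of three atoms: C4, S1 and O5. C4 is a methylene end, joined to S1 by a double bond. S1 carries a formal positive charge, and O5, at the other end of the chain, carries a formal negative charge. The other partner, `C/[CH:3]=[CH:9]\c1ccncc1`, has its double bond between C3 and C9. C3 bears a methyl group. C9 bears a pyridine ring, attached through the ring carbon opposite the nitrogen. As drawn, these two groups stand on the same side of the double bond.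

Now read across the arrow. Each end of the chain finds one end of the double bond: C4 bonds to C9, the carbon with the pyridine ring, and O5 bonds to C3, the carbon with the methyl group. At the transition state the reacting atoms form a ring of five atoms, and this transition state is the exo one. Both new bonds belong to the same step, and no intermediate stands between the partners and the product.

The product, `C[C@@H:3]1[O:5][S:1][CH2:4][C@@H:9]1c1ccncc1`, has a ring of five atoms as drawn, running C3, O5, S1, C4, C9 and back to C3. The formal charges are gone from the drawing. S1 now has two single bonds, one to O5 and one to C4. The methyl group stays on C3 and the pyridine ring stays on C9, and neither group carries a label on its own atoms.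

No structure was relaxed in a solvent: each number there rests on single points at the gas-phase geometries and is set against the gas phase; energies are electronic, at B3LYP-D3(BJ)/def2-SVP, the barrier counted from the complex of the two partners; 0.5 kcal/mol or less counts as about the same.

The calculation finds a barrier of 18.4 kcal/mol in the gas phase.

With the conductor-like model, acetonitrile raises the barrier by 0.1 kcal/mol; toluene raises it by 0.1 kcal/mol: both count as about the same as in the gas phase.

With SMD, acetonitrile lowers the barrier by 0.9 kcal/mol; toluene lowers it by 0.7 kcal/mol.

For acetonitrile SMD leaves the barrier 1.0 kcal/mol below the conductor-like model's, the larger of the two gaps between the models.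

By charge is meant the IAO charge.

The labelled atoms are C4, S1 and O5 of the chain and C3 and C9 of the double bond: at them C4-C9 and O5-C3 form, C4-S1 and C9-C3 drop to single bonds, and S1-O5 is drawn as a single bond on both sides.

Signs aside, the labelled atoms bear 0.52 e less charge at the transition state than at the reactant end of the path.

In every 100 steps computed alike whose labelled atoms bear over 0.10 e less charge, signs aside, at the transition state, acetonitrile in the conductor-like model lowers the barrier in 31, raises it in 34 and leaves it about the same in 35: this step belongs to the 35 with about the same barrier; in SMD acetonitrile lowers this step's barrier. With the geometries unchanged, a better level, ωB97M-V/def2-TZVP, gives this step a gas-phase barrier of 25.4 kcal/mol.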